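`C[N-:5][N+:6]#[C:1]C(F)(F)F.COB(OC)[C:7]#[CH:9]`

The ring in which the bonds change has five atoms, C1, N6, N5, C9 and C7, as the labels in this reaction mark them: `C[N-:5][N+:6]#[C:1]C(F)(F)F.COB(OC)[C:7]#[CH:9]>>COB(OC)[c:7]1[c:1](C(F)(F)F)[n:6][n:5](C)[cH:9]1`. One molecule brings three of these atoms as an open chain. C1 is triply bonded to N6, N6 carries the positive formal charge and is singly bonded to N5, and N5 carries the negative formal charge. A methyl group sits on N5 and a trifluoromethyl group sits on C1. The other molecule brings the remaining two atoms as a carbon-carbon triple bond, C7-C9, with a dimethoxyboryl group on C7 and a hydrogen on C9. Two new bonds close the ring: C1-C7 forms, joining the carbon with the trifluoromethyl group to the carbon with the dimethoxyboryl group, and N5-C9 forms, joining the nitrogen with the methyl group to the carbon with the hydrogen. C1-N6 and C7-C9 are triple in the drawn reactants and ring bonds in the drawn product, and no bond breaks outright. The product is a neutral pyrazole, with no formal charge left on N5 or N6.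

Of this reaction's class 31 reactions are computed by us and summarised on a card (the numbers of one class's reactions, counted together); each is, as drawn, a 1,3-dipolar cycloaddition of a nitrile imine to an alkyne; all of them pair a nitrile imine with a terminal alkyne; of each the card counts the path that bonds the substituted carbon of the alkyne to the carbon end of the dipole. The level is ωB97M-V/def2-TZVP//B3LYP-D3(BJ)/def2-SVP in the gas phase, the energies are electronic, and a barrier counts from the complex of the two partners. The barriers on the card centre on a median of 12.0 kcal/mol and, for eight of ten, stay between 9.3 kcal/mol and 14.0 kcal/mol. Estimating each member by the median of all the others gives a mean absolute error of 1.7 kcal/mol, and 65% of the members come out within two kcal/mol. Without this reaction in the count the card's median, its estimate, is 12.0 kcal/mol. The barrier that the calculation finds for this reaction is 11.8 kcal/mol. This barrier lies inside the span in which eight of ten of the card's barriers lie. The estimate is 0.2 kcal/mol too high; this miss is smaller than the card's mean error, 1.7 kcal/mol. At the saddle point, eight of ten of the card's reactions show C1-C7 at 2.32 Å to 2.47 Å; estimate 2.37 Å, calculation 2.44 Å; eight of ten of the card's reactions show N5-C9 at 2.27 Å to 2.48 Å; estimate 2.39 Å, calculation 2.27 Å.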